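The atoms, their order and every ring stay the same on both sides of this step. I draw the molecule once: `[c:8]1([n:3]([c:4]2[n:1]cnc(-c3c(C)cccc3)c2[nH]1)-[c:6]1[c:9]([O:2]C)cc(c[cH:10]1)OC)=[O:5]` I read the moving part at once. It is N3-C6, the link from a ring nitrogen of the fused system to a carbon of the methoxy-bearing aryl ring. No bond forms or breaks: this is the passage of two joined aromatic rings through one plane. Next to the axis, C9 bears a methoxy group, C10 bears a hydrogen, C4 belongs to a fused ring and C8 bears a carbonyl oxygen. In the flat form C4 lines up with C10, and C8 with C9. I now pick my source. Both geometries and energies were computed with OrbMol v2, which is a neural network potential. Before I open any result, I go back to the blind forecast.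

The forecaster saw N3 held between the carbonyl carbon C8 and the fusion carbon C4, and an aryl ring with a single true ortho group, the methoxy on C9. The contact between H10 and N1 in the flat form seemed mild, even faintly attractive, because N1 offered a lone pair and C4 carried no hydrogen. The cost, the forecaster reasoned, lay almost wholly in O5 pressing on O2, which joined crowding to repulsion between electron-rich oxygens, unscreened in the gas phase, with the carbonyl and methoxy dipoles poorly aligned. Relief came to mind too: the outer angles of the smaller ring splayed its substituents apart, the methoxy methyl already pointed away, and both the C9 oxygen and the carbonyl could bend outward. A little conjugation between the nitrogen and the aryl ring returned in the flat form, which offered a further small offset. With a single true ortho group, the forecaster settled on a moderate barrier, well below that of a doubly ortho-substituted ring. For the start, the forecaster pictured the rings well twisted but short of perpendicular, held there by residual conjugation and the weak contact of H10 with N1 or O5.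

How much energy does the passage take? The measure is gas-phase electronic energy, from the starting minimum. The path climbs to a saddle point 18.4 kcal/mol above the start. The path started from a single initial conformer. I set this beside the forecast. The guess for the barrier, 13.0 kcal/mol, proved 5.4 kcal/mol too low. Now I compare the two ends. The end minus the start is 0.1 kcal/mol, too little to call one the lower. I turn to the geometry. The twist of one ring against the other reads 2° in the transition state, against about 80° before the turn and about 75° after the turn. The guess for the twist at the start, 66°, lay about 14° too narrow. The torsion angle C4-N3-C6-C9 measures 179° at the transition state. Now I check the axis itself. N3-C6 moves from 1.42 Å through 1.46 Å at the saddle point to 1.42 Å. The angle C4-N3-C6 reads 124° at the transition state, against 126° before the turn and 127° after the turn. I look along both edges. Where C4 passes C10, N1···H10 closes to 1.98 Å at the transition state. On the edge where C8 faces C9, the closest contact at the saddle point is O5···O2 at 2.47 Å. I note where the energies come from. The potential aims to copy ωB97M-V/def2-TZVPD. Last, I mark the edge of this work. The passage with C4 facing C9 was not computed.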